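I start with the molecule as drawn, `C[C:3](=O)[N:9](C)[NH:8][OH:7]`. C3 is an acetyl carbon: it carries a methyl group and a carbonyl oxygen, and it is bonded to N9. N9 also carries a methyl group and is bonded to N8. N8 bears one hydrogen and is bonded to O7. O7 holds H7.

Now the products, `C/[N:9]=[NH+:8]/[O-:7]` and `C[CH:3]=O`. The second one is the acetyl group with the former H7 on C3. So C3-H7 forms. N9-C3 breaks. O7-H7 breaks. In the drawing, N9-N8 rises to a double bond, and O7 ends with a formal negative charge next to a positive N8.

I count the atoms that have to meet: C3, N9, N8, O7, H7. The reacting atoms form a ring of five atoms at the transition state.

I write down what is open. Do the three bonds change together or one after the other? Where on the path does the transition state lie? How high is the barrier?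

Two conventions, then I walk. For the energies, barriers are counted from the minimum at the reactant end of the path; unless something else is named they are given in electronic energy, in the gas phase, at B3LYP-D3(BJ)/def2-SVP. For the bonds, by bond order is meant the Wiberg bond order in the IAO basis.

I take a point near the reactant end and look at the three bonds in turn: the acetyl carbon against its nitrogen, H7 against its oxygen, and the gap between H7 and C3. In the calculation, at 25% of the stretch of the path in which the bonds change the electronic energy at B3LYP-D3(BJ)/def2-SVP in the gas phase is 31.0 kcal/mol above the minimum at the reactant end of the path, with C3-H7 at 2.25 Å (bond order 0.01), N9-C3 at 1.59 Å (0.87), O7-H7 at 0.98 Å (0.86).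

I leave that point standing as it is. Next I want a point nearer the top, and I look at the same three bonds again. This time my eye goes to H7, which sits between two partners, O7 and C3. The computed path shows that at 76% of that stretch the energy is 65.3 kcal/mol, with C3-H7 at 1.37 Å (bond order 0.50), N9-C3 at 2.21 Å (0.27), O7-H7 at 1.26 Å (0.39).

Now the question of sequence. I ask it of the amide bond and the hydrogen's old bond, and the answer is that along the path N9-C3 changes before O7-H7. I ask it of the amide bond and the hydrogen's new bond, and along the path C3-H7 lags behind N9-C3. That leaves the two bonds to H7, where along the path C3-H7 and O7-H7 change together.

Where is the top? On the computed path the transition state lies at 73% of the stretch of the path in which the bonds change. And how is the path shaped? Here the path runs in one stage.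

Last question: how high? The climb along this path comes out as a barrier of 67.1 kcal/mol in electronic energy above the minimum at the reactant end of the path at B3LYP-D3(BJ)/def2-SVP in the gas phase. A single-point energy on the same geometries yields a barrier of 75.5 kcal/mol in electronic energy above the minimum at the reactant end of the path at ωB97M-V/def2-TZVP//B3LYP-D3(BJ)/def2-SVP in the gas phase.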